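`C[C:4]#[N+:1][CH-:7]/[C:3](C)=[N:2]/C1CCCC1`

Which bonds have to be made and which broken among C4, N1, C7, C3 and N2 in `C[C:4]#[N+:1][CH-:7]/[C:3](C)=[N:2]/C1CCCC1>>C[c:4]1[n:1][cH:7][c:3](C)[n:2]1C1CCCC1`?

As drawn, from left to right, this step is a ring closure of a C-imidoyl nitrile ylide to an imidazole.

The reactant is an open chain, and reading along it from the left gives every atom that takes part. A methyl group stands on C4. C4 is joined to N1 by a triple bond, and N1 carries the formal positive charge. N1 is joined by a single bond to C7, a carbon with one hydrogen that carries the formal negative charge. C7 is joined by a single bond to C3. C3 bears another methyl group and is joined by a double bond to N2. N2 bears a cyclopentyl group, the one ring in the reactant, and it has no bond to C4.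

One new bond has to be made: C4-N2 forms, and this closes the ring. Nothing has to be broken outright, as C4, N1, C7, C3 and N2 stay linked in the same sequence. Three bonds of that chain change their order instead. C3-N2 drops to a single bond. C7-C3 rises to a double bond. C4-N1, a triple bond in the reactant, is a double bond in the ring.

The product `C[c:3]1[cH:7][n:1][c:4](C)[n:2]1C1CCCC1` is new in having a five-membered ring of C4, N1, C7, C3 and N2, and both formal charges are gone. N2 now has three bonds to carbon: to C4, to C3 and to the cyclopentyl group. C4 and C3 each still bear their methyl group, C7 bears its hydrogen, and N1 bears nothing outside the ring.

In this class one molecule passes through the saddle point; level, geometries and harmonic frequencies: B3LYP-D3(BJ)/def2-SVP; an ideal gas, 298.15 K, 1 atm; barriers count from the reactant at its lowest located minimum.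

A Gibbs free energy of activation adds to the electronic barrier the changes in zero-point energy, thermal enthalpy and, times minus the temperature, entropy.

A correction of +1.4 kcal/mol leads from 1.3 kcal/mol in electronic energy to 2.7 kcal/mol in free energy.

The entropy term alone comes to +2.1 kcal/mol: a single molecule keeps its translation and nearly all its rotation on the way to the saddle point.

43 reactions counted for the class: a median correction of +0.7 kcal/mol, four in five between +0.2 kcal/mol and +1.1 kcal/mol; here it lies over that range.

What to try on a further reaction of the class: add 0.7 kcal/mol, allow a margin of 0.5 kcal/mol; at least four cases in five stayed inside that.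

This reaction's own sum, 2.0 kcal/mol, misses the computed 2.7 kcal/mol by 0.7 kcal/mol: outside the margin.

How often such an estimate holds was counted on some computed cases of the class; for further cases it may hold less often.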